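Picture somebody who is handed two drawings and nothing else. The forecaster thought at once of the small ring in one of them. It reasoned that a double bond inside a three-membered ring should be unusually eager to react. It reasoned that turning both ring carbons tetrahedral should release a great deal of energy, and that the barrier should therefore be small. A transition state with long forming bonds was expected, and the forecaster concluded that it should lie early on the path.

What about the two new bonds? The forecaster argued that the methyl group on one alkene carbon should hold back the carbon-carbon bond somewhat. It thought as well that additions of this kind of dipole would usually have the carbon-carbon bond in front. The forecaster judged that these two effects should partly cancel, so that it expected the two forming bonds to be close to each other in length. The fluorine on the aryl ring was thought to be too remote to count.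

Now look at the drawings yourself. To fix the names, partner A is `[O-:3][N+:6]#[C:9]c1ccc(F)cc1`, which bears O3, N6 and C9, and partner B is `C[C:1]1=[CH:2]C1`, which bears C1 and C2. The whole change reads `Fc1ccc([C:9]#[N+:6][O-:3])cc1.C[C:1]1=[CH:2]C1>>C[C@:1]12C[C@H:2]1[O:3][N:6]=[C:9]2c1ccc(F)cc1`. C9-C1 forms and O3-C2 forms, and with N6 between C9 and O3 the reacting atoms make a ring of five atoms. In the drawn product N6-C9 drops from a triple to a double bond, C1-C2 drops to a single bond, and the three-membered ring stays in place, joined to the new ring along that single bond. C1 keeps its methyl group and C2 keeps its hydrogen.

How does the path run in the calculation? You will find that the path has a single stage. Where do the two partners stand at the saddle point? Take the carbon end of partner A to begin with: the optimised structure has a C9-C1 distance of 2.30 Å at the transition state. The forecast of 2.30 Å for C9-C1 is exactly the calculated value and counts as a hit. At the oxygen end you meet an O3-C2 distance of 2.35 Å. For this contact, the forecast of 2.28 Å for O3-C2 is 0.07 Å shorter than the calculated value and counts as a hit.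

How much bonding is there at these distances? A word on the measure: bond orders are Wiberg bond orders in the IAO basis and charges are IAO charges, at B3LYP-D3(BJ)/def2-SVP. By that measure C9-C1 has covered 23% of the way to its product bond order at the transition state, and O3-C2 has covered 20% of the way to its product bond order. The alkene itself shows a C1-C2 bond order of 1.64. You can also read that on average the two forming bonds stand at 21% of their change in bond order. On the position of the saddle point, the blind forecast that the transition state would be early holds: this is an early transition state.

That leaves the energy. You need a convention for it: unless something else is named, an energy here is an electronic energy at ωB97M-V/def2-TZVP on geometries from B3LYP-D3(BJ)/def2-SVP in the gas phase, and a barrier is counted from the complex of the two partners. What does it take to bend the two partners into shape and bring them into contact? Here the 14.8 kcal/mol of electronic energy to distort partner A, the 6.1 kcal/mol of electronic energy to distort partner B and the electronic interaction energy of -13.0 kcal/mol between them add up to the barrier of 7.9 kcal/mol in electronic energy above the separated molecules at B3LYP-D3(BJ)/def2-SVP in the gas phase. And how high is the climb from the complex? The computed path has a barrier in electronic energy above the complex of the two partners at ωB97M-V/def2-TZVP//B3LYP-D3(BJ)/def2-SVP in the gas phase that comes to 15.7 kcal/mol. Set against that number, the blind forecast of 9.0 kcal/mol for the barrier in electronic energy above the complex of the two partners at ωB97M-V/def2-TZVP//B3LYP-D3(BJ)/def2-SVP in the gas phase lies 6.7 kcal/mol under the calculated value.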